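Bonds to make and break in `Brc1ccc(-[c:10]2[n:5][n:11][cH:3][n:8][n:4]2)cc1.CO[C:9]#[CH:7]>>CO[C:9]1=[CH:7][C@H:3]2[N:11]=[N:5][C@:10]1(c1ccc(Br)cc1)[N:4]=[N:8]2`: C10-C9 and C3-C7 form, and no bond breaks as drawn. As drawn, from left to right, this step is a Diels-Alder reaction of an azine with an alkyne.

The azine is `Brc1ccc(-[c:10]2[n:5][n:11][cH:3][n:8][n:4]2)cc1`, a tetrazine: a six-membered ring of four nitrogens and two carbons. Going round it from the aryl-bearing carbon gives C10, N5, N11, C3, N8, N4 and back to C10, with the two carbons opposite each other. C10 carries a para-bromophenyl group and C3 carries a hydrogen. The alkyne is `[CH:7]#[C:9]OC`, methoxyacetylene, with the methoxy oxygen on C9 and a hydrogen on the terminal carbon C7. As drawn, the methoxy-bearing C9 pairs with the aryl-bearing C10, and the terminal C7 pairs with the hydrogen-bearing C3.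

The product is `CO[C:9]1=[CH:7][C@H:3]2[N:11]=[N:5][C@:10]1(c1ccc(Br)cc1)[N:4]=[N:8]2`, a bicycle with C3 and C10 as bridgeheads, linked by three two-atom bridges: C7-C9, N5-N11 and N4-N8. C9-C7 drops from a triple to a double bond. N4-N8 and N5-N11 each rise to a double bond, while C10-N4, C10-N5, N8-C3 and N11-C3 each drop to a single bond. C10 now bears the aryl group, C9, N4 and N5. C3 now bears its hydrogen, C7, N8 and N11.

Geometries from B3LYP-D3(BJ)/def2-SVP; on them electronic energies in the gas phase, barriers from the separated molecules. This step's barrier reads 21.8 kcal/mol at B3LYP/def2-SVP and 13.0 kcal/mol at B3LYP-D3(BJ)/def2-SVP, a move by -8.8 kcal/mol. The moves of 182 steps computed alike in its class have the median -9.1 kcal/mol; eight of ten are found in the span from -10.9 kcal/mol to -7.2 kcal/mol: this step lies inside that span. Take what B3LYP/def2-SVP gives for the barrier of a next step computed alike, add the class's median, and the result estimates the B3LYP-D3(BJ)/def2-SVP barrier within an allowance of 1.9 kcal/mol: eight of ten or more of the steps counted came within the allowance. This step's own barriers, 21.8 kcal/mol at B3LYP/def2-SVP and 13.0 kcal/mol at B3LYP-D3(BJ)/def2-SVP, differ by 8.8 kcal/mol; the sum with the median, 12.7 kcal/mol, is 0.3 kcal/mol off, within the allowance. This step belongs to the 182 steps counted.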